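Here is the reaction on the board: `O(C[CH:7]=[CH2:2])c1[c:9]c(OC)c(cc1)C1=CC[C@]2([C@H](CC[C@@H]2O)C1)C>>COc1[c:9]2c(ccc1C1=CC[C@]3([C@H](CC[C@@H]3O)C1)C)OC[CH:7][CH2:2]2`. Read the left side first. What sits next to C9? C9 is the ring carbon that carries the unpaired electron, and its two neighbours in the benzene ring bear the methoxy group and the allyloxy oxygen. What hangs on that oxygen? A methylene group, then C7, then the terminal carbon C2, with a double bond joining C7 and C2. The fused ring system with its hydroxyl group stands on the other neighbour of the methoxy carbon.

Read left to right, the step is a six-membered ring closure by an aryl radical onto an allyl group.

Now, which bonds change? C2-C9 forms, and C2-C7 turns into a single bond, leaving C7 with the unpaired electron in the product as drawn. Nothing is drawn as breaking. That gives you two questions for the transition state. How close have C2 and C9 come, and how long is C2-C7 there? The optimised structure shows C2-C9 at 2.30 Å at the saddle point, beside C2-C7 at 1.35 Å at the saddle point. Set that against the alkene on the left: you see C2-C7 measuring 1.32 Å at the path's reactant end. And the new ring on the right? You find C2-C9 of length 1.51 Å at the path's end and C2-C7 measuring 1.48 Å at the product end of the path.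

How high is the climb, and where does the step finish? Take the energies now: barriers count from the minimum on the reactant side, as gas-phase free energy (298 K, 1 atm, low modes treated after Grimme). OrbMol v2 (a neural network potential) provided both geometries and energies. The calculation gives this step a 10.0 kcal/mol barrier. For the whole step you get a -35.3 kcal/mol reaction energy between the minima at either end. A single initial conformer stands behind the barrier. The potential approximates ωB97M-V/def2-TZVPD.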